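`C[C:5]1=[CH:4][CH:1]=[CH:2]C1.CC(=O)OC[CH:8]=[O:9]`

Both reactions start from the same ring diene, `C[C:5]1=[CH:4][CH:1]=[CH:2]C1`, whose terminus C5 bears a methyl group and whose other terminus C2 bears a hydrogen. The partner is an aldehyde whose carbon C8 carries the group that varies: acetoxymethyl in `CC(=O)OCC=O`, oxazol-2-yl in `O=Cc1ncco1`. Written out, the two reactions are `C[C:5]1=[CH:4][CH:1]=[CH:2]C1.CC(=O)OC[CH:8]=[O:9]>>CC(=O)OC[C@@H:8]1[C@:5]2(C)C[C@@H:2]([CH:1]=[CH:4]2)[O:9]1` and `C[C:5]1=[CH:4][CH:1]=[CH:2]C1.c1coc([CH:8]=[O:9])n1>>C[C@:5]12C[C@H:2]([CH:1]=[CH:4]1)[O:9][C@H:8]2c1ncco1`.

Which bonds must change? C5-C8 forms and C2-O9 forms, closing a new ring, while C8-O9, C1-C2 and C4-C5 drop to single bonds and C1-C4 rises to a double bond. The varied group stands on C8, an atom that gains a bond.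

What should that group do? The forecaster reasoned that the ester group of the acetoxymethyl member would pull on the carbonyl only through the saturated linker. It expected the oxazol-2-yl ring to be strongly electron-poor at the carbon attached to C8. That ring should polarise the carbonyl further and lower its empty orbital, making a better acceptor toward the diene. The forecaster concluded that the oxazol-2-yl member would have the lower barrier, and it guessed the size of the gap.

Unless the sentence names something else, read every energy as electronic energy at ωB97M-V/def2-TZVP on geometries from B3LYP-D3(BJ)/def2-SVP in the gas phase and every barrier as measured from the separated molecules. The members are compared by their exo transition states, and the endo ones are left out. On the direction, the blind forecast that the oxazol-2-yl member would have the lower barrier holds: the barrier in electronic energy above the separated molecules at ωB97M-V/def2-TZVP//B3LYP-D3(BJ)/def2-SVP in the gas phase for the acetoxymethyl member, 22.0 kcal/mol, is higher than that for the oxazol-2-yl member, 17.6 kcal/mol. The blind forecast of 2.5 kcal/mol for the gap by which the oxazol-2-yl member would lie below the other, both barriers taken in electronic energy above the separated molecules at ωB97M-V/def2-TZVP//B3LYP-D3(BJ)/def2-SVP in the gas phase, came out 1.9 kcal/mol too small, which counts as a hit. Between the two members, the barrier in electronic energy above the separated molecules at ωB97M-V/def2-TZVP//B3LYP-D3(BJ)/def2-SVP in the gas phase of the oxazol-2-yl member lies 4.4 kcal/mol below that of the acetoxymethyl member.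

For the transition states, bond orders are Wiberg bond orders in the IAO basis and charges are IAO charges, at B3LYP-D3(BJ)/def2-SVP. How far has C5-C8 come, with the varied group on C8? The two members are about the same in the share of its change in bond order that C5-C8 has made, the charge on C5 and the charge on C2, all at the transition state.

The other new bond is C2-O9, and the share of its change in bond order that C2-O9 has made at the transition state of the oxazol-2-yl member, 48%, is larger than that at the transition state of the acetoxymethyl member, 40%. At the transition state of the oxazol-2-yl member, C5-C8 and C2-O9 are about equally far along.

What of the two carbonyl atoms themselves? The charge on C8 at the transition state of the oxazol-2-yl member, 0.10 e, is more negative than that at the transition state of the acetoxymethyl member, 0.13 e, and the charge on O9 at the transition state of the acetoxymethyl member, -0.46 e, is more negative than that at the transition state of the oxazol-2-yl member, -0.43 e.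

Where does each transition state lie on the path? The transition state is central in both members.

And where does the step end? The reaction energy in electronic energy between the separate, relaxed molecules of the two sides at ωB97M-V/def2-TZVP//B3LYP-D3(BJ)/def2-SVP in the gas phase for the acetoxymethyl member, -12.6 kcal/mol, and that for the oxazol-2-yl member, -13.6 kcal/mol, are about the same.

A second pair of barriers remains: the barrier in electronic energy above the separated molecules at B3LYP-D3(BJ)/def2-SVP in the gas phase for the oxazol-2-yl member, 14.2 kcal/mol, is lower than that for the acetoxymethyl member, 18.5 kcal/mol.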